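Start and end carry the same bonds and are drawn alike in molecule A, `[c:6]1([c:4](-[c:2]2[c:7]([C:3](N[C@H](C(O)=O)CCSC)=O)ccc([cH:1]2)C#Cc2cccnc2)[cH:8]ccc1)C`, and in molecule B, `c1nc(NC(N2c3c(CCC2)[cH:13][c:11]([c:10](C=O)n3)-[c:14]2[n:12](nc[cH:15]2)[CH3:16])=O)cc(NCCOC)c1C#N`. In each the step is the passage of two linked aromatic rings through a common plane. Both axes leave a six-membered aromatic ring that holds a carbonyl-bearing carbon beside the axis, and both reach a partner ring with a methyl group beside the axis. The difference lies in the rings themselves. In molecule A, the axis joins a pair of benzene rings, and the methyl group sits on ring carbon. In molecule B, the axis joins a pyridine ring to a five-membered pyrazole ring, and the methyl group sits on ring nitrogen. OrbMol v2 (a neural network potential) gave the coordinates and energies.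

Take C2-C4 first. The first benzene ring also carries an alkyne leading out to a pyridine ring, and C3 belongs to an amide whose nitrogen leads to a chain with a carboxylic acid and a thioether. Next to the axis of molecule A, C1 bears a hydrogen, C7 bears an acyl carbon, C8 bears a hydrogen and C6 bears a methyl group. At the top C7 of molecule A faces C8 and C1 faces C6. At the top the angle between the two ring planes of molecule A comes to 3°; it is about 70° at the outset and about 60° at the finish. C3-C7 of molecule A turns as well on the way. Where C7 of molecule A passes C8, the nearest approach is C3···H8 at 2.06 Å. Gas-phase electronic energy is meant, measured from the first minimum. The computation shows a barrier of 18.5 kcal/mol for molecule A. A single starting conformer stands behind each barrier. The end minus the start of molecule A comes to 0.6 kcal/mol, and the two count as level.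

Now take C14-C11. Its pyridine ring has a saturated six-membered ring fused on, and the nitrogen of that ring carries a urea leading to a second pyridine ring with a nitrile and a methoxyethyl amine. At the axis itself, C10 carries an aldehyde. Next to the axis of molecule B, C15 bears a hydrogen, N12 bears a methyl group, C13 bears a hydrogen and C10 bears an acyl carbon. Going through the plane brings N12 of molecule B past C13 and C15 past C10. The twist of one ring against the other of molecule B goes from about 60° at the outset to 3° at the top and to about 65° at the finish. Where N12 of molecule B passes C13, H16···H13 closes to 2.02 Å at the top. The same treatment finds a saddle point 10.5 kcal/mol above the start for molecule B. The end of molecule B lies at 0.1 kcal/mol against the start, which counts as level. A single transition state was computed in each molecule, and more may exist.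

Now set the tops of the turns side by side. From molecule B to molecule A the barrier goes up by 8.0 kcal/mol. Each drawing carries its own ring pair and its own side arms. These are different molecules, so a gap in barrier need not come from the axis alone. All of these energies come from a single calculation method. The potential imitates ωB97M-V with def2-TZVPD.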